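Start with the groups on the reacting atoms. The ketene `O=[C:4]=[CH:9]C(F)(F)F` has a trifluoromethyl group on its end carbon C9, and C9 also carries one hydrogen. Its inner carbon, C4, is double-bonded to C9 on one side and to the terminal oxygen on the other, and it carries no further group. The aldehyde `CC(C)(C)OC[CH:5]=[O:1]` has its formyl carbon C5 double-bonded to O1, and C5 carries one hydrogen. Beside C5 stands a methylene carbon, and on that methylene carbon sits a tert-butoxy group, bound through its oxygen. The three fluorines of the ketene all sit on the carbon attached to C9.

Now the reaction as drawn. The two molecules join across one double bond of each: C9-C5 forms between the ketene's end carbon and the formyl carbon, and C4-O1 forms between the ketene's inner carbon and the formyl oxygen. C9-C4 drops to a single bond, and C5-O1 drops to a single bond. The terminal oxygen stays double-bonded to C4 on both sides of the arrow.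

The product `CC(C)(C)OC[C@@H:5]1[C@H:9](C(F)(F)F)[C:4](=O)[O:1]1` is a cyclic ester whose ring has four atoms. Going round the ring: O1, C4, C9, C5, and back to O1. C4 is now the ester carbonyl carbon, with its terminal oxygen outside the ring. C9 keeps its hydrogen and its trifluoromethyl group, and stands next to that carbonyl carbon. C5 keeps its hydrogen and holds the tert-butoxymethyl side chain, and it is the ring carbon bound to O1. C5 and C9 are neighbouring stereocentres, and the drawn product specifies the configuration at each.

This reaction's class has a card, which rests on 33 reactions of our own computing; each is, as drawn, a [2+2] cycloaddition of a ketene with a carbonyl compound to a beta-lactone, and has a path that joins its two ends; all of them pair a monosubstituted ketene with an aliphatic aldehyde, come from parent structures in which the group on the ketene's end carbon and the group on the methylene carbon beside the formyl group are varied, pair no halogen on the ketene's end carbon with a group bound through O, N, S or Se on that methylene carbon, and have 12 to 15 non-hydrogen atoms in all; of this reaction the same holds, and the card was counted without it. Energies are electronic energies at ωB97M-V/def2-TZVP//B3LYP-D3(BJ)/def2-SVP in the gas phase; a barrier counts from the separated molecules. On the card the middle eight tenths of the barriers run from 12.9 kcal/mol to 23.4 kcal/mol, around a median of 19.9 kcal/mol: that median is the estimate for this reaction. With each member left out in turn, the median of the others misses its barrier by 4.0 kcal/mol on the mean and comes within two kcal/mol for 30% of them. For this reaction the calculation gives a barrier of 23.2 kcal/mol. This barrier lies inside the span in which eight of ten of the card's barriers lie. The estimate is 3.3 kcal/mol too low; this miss is smaller than the card's mean error, 4.0 kcal/mol. At the saddle point, for C9-C5 the card's middle eight tenths run from 2.22 Å to 2.47 Å; the median of all, 2.37 Å, is the estimate; the calculated length, 2.27 Å, lies 0.10 Å from it; for C4-O1 the card's middle eight tenths run from 1.67 Å to 1.90 Å; the median of all, 1.75 Å, is the estimate; the calculated length, 1.77 Å, lies 0.02 Å from it. C9-C5 is the longer of the two forming bonds in the card's estimate and in the calculation alike. Judged by how far the bond changes have come, the transition state is early.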